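Bonds to keep straight in `COc1ccc(/[CH:5]=[CH:6]/[O:4][CH2:7][C:1]#[CH:8])cc1>>COc1ccc([C@H:5]([CH:8]=[C:1]=[CH2:7])[CH:6]=[O:4])cc1`: C5-C8 forms, O4-C7 breaks. That is one bond made and one lost; the other four changes are changes of order along the same chain of atoms.

Reading the reactant from the aryl end: a para-methoxyphenyl ring sits on C5, C5 is double-bonded to C6, C6 is singly bonded to O4, O4 is bonded to the methylene carbon C7, C7 is bonded to C1, and C1 is triple-bonded to C8, the terminal alkyne carbon. So the left part of the molecule is an aryl-substituted enol ether, and the right part is a propargyl group on oxygen. In the product, C5 is a saturated carbon with one hydrogen. It bears the aryl ring, the aldehyde carbon C6 and the allene carbon C8, and it is drawn as a stereocentre with one configuration. C8, C1 and C7 make up the allene, with C7 as its methylene end.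

As drawn, from left to right, this step is a propargyl Claisen-type [3,3]-sigmatropic rearrangement to an allene.

Now the account, bond by bond. C6-O4 rises to a double bond, and that is the carbonyl of the aldehyde. C5-C6 drops to a single bond. C7-C1 rises to a double bond. C1-C8 drops from a triple to a double bond. The new bond C5-C8 joins the two ends of the chain, and O4-C7 is lost from its middle, so the skeleton is reconnected while the atom count stays the same. At the saddle point the reacting atoms form a ring of six atoms: C5, C6, O4, C7, C1 and C8.

What sits on those six atoms, as drawn: C5 carries the aryl ring and one hydrogen, C6 one hydrogen, C7 two hydrogens, C8 one hydrogen, and C1 and O4 carry nothing beyond their neighbours in the chain. The methoxy group stands para to C5 on the aryl ring. That aryl ring is the one group other than hydrogen on any of the reacting atoms.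

Counted from the minimum at the reactant end of the path, the energies are electronic, at B3LYP-D3(BJ)/def2-SVP in the gas phase; how far a bond has come is measured by the share made of its change in Wiberg bond order from end to end of the path. 25.3 kcal/mol is the barrier, -21.4 kcal/mol the reaction energy. The saddle point has C5-C8 at 2.25 Å (bond order 0.29) and O4-C7 at 1.84 Å (bond order 0.49). At the saddle point the two forming and breaking bonds have come 39% of their way on the mean; its class, 120 steps computed alike, has a median of 38%, with eight of ten from 32% to 41%: this step lies inside that span. Of these steps the half with a reaction energy of -24.9 kcal/mol or under has its saddle points at a median of 37%, the other half at 40%: in this class the bonds have come less far at the saddle points of the more downhill steps; this step is of the less downhill half. Three classes, computed alike and ordered by their median reaction energies, each with that median and, behind it, the median of how far the bonds have come at its saddle points: a Curtius rearrangement, 165 steps: -47.7 kcal/mol, 35%; this step's class, 120 steps: -24.9 kcal/mol, 38%; a loss of carbon dioxide from a 1,3,4-oxathiazol-2-one to a nitrile sulfide, 44 steps: +8.6 kcal/mol, 62%. Within 6 points of the median of this step's class: there lie eight of ten or more of its steps, and so much a next step of the class has to allow for; less far the more downhill that next step is. At the more reliable ωB97M-V/def2-TZVP the median reaction energy for the Curtius rearrangement would be about -56 kcal/mol in place of -47.7 kcal/mol. At ωB97M-V/def2-TZVP the median reaction energy for the loss of carbon dioxide from a 1,3,4-oxathiazol-2-one to a nitrile sulfide would be about +18 kcal/mol in place of +8.6 kcal/mol.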